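`CC(C)(C)[C:1]1=[CH:8][CH2:7][CH2:9]1`

A tert-butyl group sits on C1, one of the two alkene carbons of a four-membered ring. The other alkene carbon, C8, bears one hydrogen. C7 and C9 are the two methylene carbons that complete the ring: C7 is bonded to C8, C9 is bonded to C1, and C7-C9 is the ring bond opposite the double bond C8-C1.

The step as drawn is `CC(C)(C)[C:1]1=[CH:8][CH2:7][CH2:9]1>>CC(C)(C)[C:1]([CH:8]=[CH2:7])=[CH2:9]`.

The step drawn here, read from left to right, is an electrocyclic ring opening of a cyclobutene.

Notes on the reactant: it has one substituent, and that substituent stands on an alkene carbon. The quaternary carbon of the tert-butyl group is attached to C1 and carries three methyl groups. Every other position on the four ring carbons is taken by hydrogen. All four ring bonds change here, and the tert-butyl group keeps all of its bonds.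

Going through them: C7-C9 breaks. C7-C8 rises to a double bond. C1-C9 rises to a double bond. C8-C1 drops to a single bond. No pair of carbons that was apart in the reactant becomes bonded, and no hydrogen changes its carbon, so reactant and product are isomers.

New in the product: the ring is gone, and an open chain of four carbons, C9, C1, C8, C7, carries two double bonds joined by the single bond C8-C1. C7 and C9 are now terminal methylene carbons, and C1 bears the tert-butyl group on the diene.

The geometries come from B3LYP-D3(BJ)/def2-SVP; the barriers, electronic energies in the gas phase, count from the reactant at its lowest located minimum.

At M06-2X/def2-TZVP this step's barrier is 38.8 kcal/mol, at ωB97M-V/def2-TZVP 38.8 kcal/mol: a move by 0.0 kcal/mol.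

Its class, 208 steps computed alike, has a median of +0.3 kcal/mol for that change, with eight of ten from 0.0 kcal/mol to +0.9 kcal/mol: this step lies at the lower edge of that span.

The class's median move, +0.3 kcal/mol, is small: what counts on a next step of this class computed alike is the allowance: the barrier at M06-2X/def2-TZVP with the median added came within 0.6 kcal/mol of the barrier at ωB97M-V/def2-TZVP in eight of ten or more of these steps.

On this step itself 38.8 kcal/mol with the median added gives 39.1 kcal/mol, 0.3 kcal/mol from the 38.8 kcal/mol at ωB97M-V/def2-TZVP: within that allowance.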